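Let us begin at the reactant end of the path, before any bond has started to change. What do you have in front of you? Two molecules, and this reaction as drawn: `COC(=O)[CH:7]=[N+:3]=[N-:5].NC(=O)[CH:4]=[CH2:9]>>COC(=O)[C@H:7]1[N:3]=[N:5][C@@H:4](C(N)=O)[CH2:9]1`. As drawn, from left to right, this step is a 1,3-dipolar cycloaddition of a diazo compound to an alkene.

Take the diazo compound, `COC(=O)[CH:7]=[N+:3]=[N-:5]`. Its three reacting atoms form a chain: C7, N3, N5. C7 carries one hydrogen and a methyl ester group, attached through the ester's carbonyl carbon. N3, the central atom of the chain, bears the formal plus charge, and N5, the terminal atom, bears the formal minus charge. Neither nitrogen carries a substituent. C7 is drawn double-bonded to N3, and N3 double-bonded to N5.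

Now the alkene, `NC(=O)[CH:4]=[CH2:9]`. Its double bond joins C4 and C9. C4 carries one hydrogen and an amide group, attached through the amide's carbonyl carbon, and the amide nitrogen holds two hydrogens. C9 is a methylene end, with two hydrogens and no other group. What sits at the reacting atoms, then? You have one carbonyl group directly on C7 and one directly on C4, while C9, N3 and N5 carry none.

Which atoms end up joined? Read the right-hand side, `COC(=O)[C@H:7]1[N:3]=[N:5][C@@H:4](C(N)=O)[CH2:9]1`. Two bonds form. C7-C9 forms between the ester-bearing carbon of the diazo compound and the methylene end of the alkene. N5-C4 forms between the terminal nitrogen and the amide-bearing carbon. The two ends of the chain have thus closed onto the two alkene carbons, and the product is a ring of five atoms, running C7, N3, N5, C4, C9.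

What becomes of the old double bonds? C7-N3 drops to a single bond, and C9-C4 drops to a single bond. N3 and N5 are drawn double-bonded on both sides of the arrow, and the product is drawn with no formal charges. The ester group stays on C7 and the amide group stays on C4, each of these carbons keeps its hydrogen, and C9 is now the ring's methylene between them. Every atom of the two reactants is present in the product.

Energies are electronic, at B3LYP-D3(BJ)/def2-SVP in the gas phase, counted from the complex of the two partners; how far a bond has come means the share made of its change in Wiberg bond order between the path's two ends. 19.5 kcal/mol is the barrier, -20.3 kcal/mol the reaction energy. At the saddle point C7-C9 measures 2.18 Å (bond order 0.39) and N5-C4 measures 2.23 Å (bond order 0.32). The 657 steps of its class, computed alike, have a median of 34% for how far the two forming bonds have come at the saddle point, and eight of ten lie between 27% and 39%; here it is 36% on the mean: this step lies inside that span. These steps split at their median reaction energy, -23.3 kcal/mol: the more downhill half has its saddle points at a median of 32%, the other half at 37%: in this class the bonds have come less far at the saddle points of the more downhill steps; this step is of the less downhill half. Beside two other classes computed alike, from the most downhill on, each with its median reaction energy and the median of how far the bonds have come at its saddle points: 145 steps of the kind a 1,3-dipolar cycloaddition of an azide to an alkyne: -66.6 kcal/mol, 22%; this step's own class, 657 steps: -23.3 kcal/mol, 34%; 74 steps of the kind a loss of dinitrogen from a 2,5-disubstituted tetrazole to a nitrile imine: +20.4 kcal/mol, 68%. Eight of ten or more of the steps of this step's class keep within 7 points of its median; allow for as much on a next step of the class; less far the more downhill that next step is. At the more reliable ωB97M-V/def2-TZVP the median reaction energy for this step's class would be about -31 kcal/mol in place of -23.3 kcal/mol.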